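Which bonds change in the step `C[C:6]([CH3:4])=[C:2](C)[N-:3][N+:9]#[C:10]c1ccc(Cl)cc1>>C[C:6](=[CH2:4])/[C:2](C)=[N:3]\[N:9]=[CH:10]\c1ccc(Cl)cc1`, and what barrier belongs to it?

C10 bears a para-chlorophenyl group and is triply bonded to N9, which carries the formal positive charge. N9 is joined to N3, which carries the formal negative charge. N3 stands on C2, and C2 also bears a methyl group and is double-bonded to C6. C6 bears two methyl groups, and one of them is C4, the carbon that holds H4.

As drawn, from left to right, this step is a [1,6] shift of hydrogen from a methyl group, cis to the dipole on the far carbon of the vinyl group, to the nitrile carbon of an N-vinyl nitrile imine, giving an azine. This shift is one of two rival steps of this nitrile imine, and this calculation does not show it to beat the other, ring closure to a 4H-pyrazole.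

C4 and C10 are the two ends of a chain of six atoms: C4, C6, C2, N3, N9 and C10. H4 passes from one end of this chain to the other: H4-C4 breaks and H4-C10 forms. Only one bond to hydrogen breaks and only one forms, and the remaining changes lie in the chain between them. In the azine `[CH2:4]=[C:6](C)/[C:2](C)=[N:3]\[N:9]=[CH:10]\c1ccc(Cl)cc1`, C4 is a methylene end: C4-C6 rises to a double bond, and C6-C2 drops to a single bond. C2-N3 rises to a double bond. The triple bond N9-C10 has become a double bond, and C10 now bears the former H4 beside its aryl ring. The two carbon-nitrogen double bonds meet at N3-N9, and neither nitrogen carries a formal charge.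

The geometries come from B3LYP-D3(BJ)/def2-SVP; the barriers, electronic energies in the gas phase, count from the reactant at its lowest located minimum. This step's barrier reads 26.3 kcal/mol at M06-2X/def2-TZVP and 22.6 kcal/mol at ωB97M-V/def2-TZVP, a move by -3.7 kcal/mol. Computed alike, 99 steps of its class show a median move of -1.9 kcal/mol; between -3.8 kcal/mol and -1.4 kcal/mol fall eight of ten moves: this step lies inside that span. For a next step computed alike, put the ωB97M-V/def2-TZVP barrier at the M06-2X/def2-TZVP barrier plus the class's median, allowance 1.9 kcal/mol: for eight of ten or more of the counted steps the allowance was enough. Left as it stands, this step's 26.3 kcal/mol at M06-2X/def2-TZVP lies 3.7 kcal/mol from its barrier at ωB97M-V/def2-TZVP; the sum with the median, 24.4 kcal/mol, is 1.8 kcal/mol off, within the allowance. This step is one of the 99 steps counted.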